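Start with what nobody has to take on trust, the drawing: `C[S:3][O:2][C@@H:6](C)[C:5]#[C:4]C1CC1>>C[S@:3](=[O:2])[C:4](C1CC1)=[C:5]=[CH:6]C`. On the left, a methyl group sits on S3, and S3 is bonded to O2. O2 is bonded to C6, which carries a methyl group and a hydrogen and is joined to C5. C5 and C4 share the triple bond, and C4 carries a three-membered carbon ring. What must change? C4-S3 forms and C6-O2 breaks. On the right, O2-S3, C4-C5 and C5-C6 are all drawn as double bonds.

As drawn, from left to right, this step is a [2,3]-sigmatropic rearrangement of a propargylic sulfenate to an allenyl sulfoxide.

What do we actually know about the saddle point of this step? The calculation locates it and the minima on both sides at B3LYP-D3(BJ)/def2-SVP, and every other level here is a single point on those geometries. At that saddle point the reacting atoms S3, O2, C6, C5 and C4 form a ring of five atoms. Two questions stay open. How high is the barrier, and how much of that number belongs to the level that produced it? Before any energy can be trusted, its convention has to be fixed: unless something else is named, barriers are counted from the reactant at its lowest located minimum and given in electronic energy, in the gas phase, at B3LYP-D3(BJ)/def2-SVP.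

Take the shifts before the barriers, and begin by changing the basis set alone. With B3LYP-D3(BJ)/def2-SVP as the reference, B3LYP-D3(BJ)/def2-TZVP//B3LYP-D3(BJ)/def2-SVP gives a barrier, counted from the reactant at its lowest located minimum, that is 5.5 kcal/mol lower, in electronic energy in the gas phase. What happens when the functional and the basis set are both replaced? With B3LYP-D3(BJ)/def2-SVP as the reference, M06-2X/6-31G(d)//B3LYP-D3(BJ)/def2-SVP gives a barrier, counted from the reactant at its lowest located minimum, that is 8.0 kcal/mol higher, in electronic energy in the gas phase. The next test needs a third functional, on the basis set of the geometry's own level. With B3LYP-D3(BJ)/def2-SVP as the reference, PBE0-D3(BJ)/def2-SVP//B3LYP-D3(BJ)/def2-SVP gives a barrier, counted from the reactant at its lowest located minimum, that is 1.2 kcal/mol higher, in electronic energy in the gas phase. Now that third functional meets the basis set of the first test. With B3LYP-D3(BJ)/def2-SVP as the reference, PBE0-D3(BJ)/def2-TZVP//B3LYP-D3(BJ)/def2-SVP gives a barrier, counted from the reactant at its lowest located minimum, that is 4.1 kcal/mol lower, in electronic energy in the gas phase.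

A shift still leaves the sceptic asking for the barrier itself, level by level, with one further basis set added to the list. The barrier in electronic energy above the reactant at its lowest located minimum in the gas phase, always with the saddle point and the minima on both sides as optimised at B3LYP-D3(BJ)/def2-SVP, comes to 20.9 kcal/mol at B3LYP-D3(BJ)/def2-SVP, 19.9 kcal/mol at B3LYP-D3(BJ)/6-31G(d), 15.4 kcal/mol at B3LYP-D3(BJ)/def2-TZVP, 28.9 kcal/mol at M06-2X/6-31G(d), 22.1 kcal/mol at PBE0-D3(BJ)/def2-SVP and 16.8 kcal/mol at PBE0-D3(BJ)/def2-TZVP.

The barrier is only one half of the account. Where does the product lie relative to the reactant, and what sign does that number carry at each level? The reference level comes with a reaction energy of 6.5 kcal/mol at B3LYP-D3(BJ)/def2-SVP in the gas phase, in electronic energy, between the reactant and the product, each at its lowest located minimum. The next entry is a reaction energy of 4.1 kcal/mol at B3LYP-D3(BJ)/6-31G(d)//B3LYP-D3(BJ)/def2-SVP in the gas phase, in electronic energy, between the reactant and the product, each at its lowest located minimum. The sign needs checking at every level, and here the calculation has a reaction energy of -5.3 kcal/mol at B3LYP-D3(BJ)/def2-TZVP//B3LYP-D3(BJ)/def2-SVP in the gas phase, in electronic energy, between the reactant and the product, each at its lowest located minimum. Then comes a reaction energy of 10.6 kcal/mol at M06-2X/6-31G(d)//B3LYP-D3(BJ)/def2-SVP in the gas phase, in electronic energy, between the reactant and the product, each at its lowest located minimum. Two levels remain to be examined, and the first brings a reaction energy of 5.2 kcal/mol at PBE0-D3(BJ)/def2-SVP//B3LYP-D3(BJ)/def2-SVP in the gas phase, in electronic energy, between the reactant and the product, each at its lowest located minimum. The last entry is a reaction energy of -6.3 kcal/mol at PBE0-D3(BJ)/def2-TZVP//B3LYP-D3(BJ)/def2-SVP in the gas phase, in electronic energy, between the reactant and the product, each at its lowest located minimum.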